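`COC(=O)[c:5]1c(=O)o[cH:2][cH:1][cH:9]1.Cl[CH:4]=[CH2:6]`

Notes to self, pyrone step. What sits where: C5 carries the ester group and is also bonded to the lactone carbonyl carbon. C2 is bonded to the ring oxygen and otherwise has a hydrogen. On the small partner, C4 carries the chlorine and C6 is the bare methylene end. The pyrone is a six-membered ring.

As drawn: `COC(=O)[c:5]1c(=O)o[cH:2][cH:1][cH:9]1.Cl[CH:4]=[CH2:6]>>COC(=O)[C@:5]12C(=O)O[C@H:2]([CH:1]=[CH:9]1)[CH2:6][C@@H:4]2Cl`. The step drawn here, read from left to right, is a Diels-Alder reaction of a 2-pyrone with an alkene. Two bonds form, C5-C4 and C2-C6, so C5 ends up bonded to the ester carbon, the lactone carbonyl carbon, C9 and C4. C9-C1 rises to a double bond, while C4-C6, C1-C2 and C5-C9 drop to single bonds.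

From the structures alone the forecaster reasoned that the pyrone would be electron poor and that vinyl chloride would be a weak donor. It thought that C6 would be the more nucleophilic end of the alkene and that C2 would be the more electrophilic end of the diene. The forecaster expected C2-C6 to change before C5-C4 because bonding at the chlorine-bearing carbon should be disfavoured. It expected one stage with no intermediate. The forecaster also guessed a figure for the barrier from the poor activation of vinyl chloride. The transition state was thought to be central because the pyrone would not be strongly stabilized.

Now along the path. Unless something else is named, barriers are counted from the complex of the two partners and given in electronic energy, in the gas phase, at B3LYP-D3(BJ)/def2-SVP. Bond orders are Wiberg bond orders in the IAO basis and charges are IAO charges. Keep an eye on the pairs C5-C4 and C2-C6: at 27% of the stretch of the path in which the bonds change, the electronic energy at B3LYP-D3(BJ)/def2-SVP in the gas phase is 18.2 kcal/mol above the complex of the two partners, with C5-C4 at 2.53 Å (bond order 0.13), C2-C6 at 2.27 Å (0.21).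

Where does the transition state lie? The transition state lies at 45% of the stretch of the path in which the bonds change. The blind forecast that the transition state would be central does not hold: judged by how far the bond changes have come, the transition state is early.

How high is that point? The calculation gives a 24.9 kcal/mol barrier in electronic energy above the complex of the two partners at ωB97M-V/def2-TZVP//B3LYP-D3(BJ)/def2-SVP in the gas phase, beside a 22.7 kcal/mol barrier in electronic energy above the complex of the two partners at B3LYP-D3(BJ)/def2-SVP in the gas phase. The blind forecast of 23.0 kcal/mol for the barrier in electronic energy above the complex of the two partners at B3LYP-D3(BJ)/def2-SVP in the gas phase was 0.3 kcal/mol too high, which counts as a hit.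

Do C2-C6 and C5-C4 change together or one after the other? C2-C6 is half changed at 46% of the stretch of the path in which the bonds change, and C5-C4 is half changed at 59% of that stretch. The blind forecast that C2-C6 would change before C5-C4 along the path has the numbers leaning in its favour: they put C2-C6 ahead, though not by enough on every measure for a firm call. On the shape of the path, the forecast that the path would run in one stage holds: along the path the bonds change in one stage.

Then the same two bonds, C5-C4 and C2-C6, once more: at 99% of the stretch of the path in which the bonds change, the electronic energy at B3LYP-D3(BJ)/def2-SVP in the gas phase is 10.5 kcal/mol below the complex of the two partners, with C5-C4 at 1.75 Å (bond order 0.86), C2-C6 at 1.55 Å (0.97). From the point at 99% of that stretch the energy has 8.2 kcal/mol yet to fall to the minimum at the product end of the path. The step has a reaction energy that comes to -18.7 kcal/mol in electronic energy between the minima at the two ends of the path at B3LYP-D3(BJ)/def2-SVP in the gas phase. With the geometries unchanged, a better level, ωB97M-V/def2-TZVP, gives this step a reaction energy of -26.1 kcal/mol.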